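In `COc1ccc([C:3]2=[CH:2][C@@:1]3(F)[C:6](=O)[O:4][C@@H:11]2[CH:5]=[CH:7]3)cc1>>O=[C:6]=[O:4].COc1ccc(-[c:3]2[cH:11][cH:5][cH:7][c:1](F)[cH:2]2)cc1` two bonds have to break, C1-C6 and C11-O4, and no bond has to form between atoms that are apart in the reactant. The reactant is one neutral molecule that holds a six-membered carbon ring. Its atoms run C1, C2, C3, C11, C5, C7, with double bonds drawn at C2-C3 and C5-C7. A link of two atoms spans this ring from C1 to C11: C1 carries the carbonyl carbon C6, and C6 is joined through the ester oxygen O4 to C11. Besides this link, C1 bears a fluorine atom and C11 bears a hydrogen atom. C3, the ring neighbour of C11, bears a para-methoxyphenyl group, and C2, which stands between C3 and C1, bears a hydrogen atom. The link leaves as carbon dioxide, in which O4-C6 rises to a double bond. The carbon ring becomes a benzene ring, in which C1-C2, C1-C7, C5-C11 and C3-C11 gain double-bond character. C1 now has the fluorine atom as its one substituent, and C11 has its hydrogen atom as its one substituent. 30 reactions that we have computed ourselves make up a card (the numbers of one class's reactions, counted together) of this reaction's class: each is, as drawn, a retro-Diels-Alder loss of carbon dioxide from the bicyclic adduct of a 2-pyrone and an alkyne; they all start from the adduct of a 2-pyrone with one group at position 3, and a terminal alkyne; each holds 16 to 22 non-hydrogen atoms in all. Measured from the minimum at the reactant end of the path, every barrier here is an electronic energy at ωB97M-V/def2-TZVP//B3LYP-D3(BJ)/def2-SVP in the gas phase. The card's median barrier is 18.9 kcal/mol, and eight of ten of its barriers lie between 17.3 kcal/mol and 20.0 kcal/mol. The card checks itself: one member is left out and estimated by the median of the rest, and so each in turn; the mean miss is 0.7 kcal/mol, and 97% of the members are met within two kcal/mol. The other members' median gives this reaction 18.9 kcal/mol. 18.7 kcal/mol is the barrier from this reaction's own calculation. Against the card's middle eight tenths this barrier lies inside the span. 0.2 kcal/mol too high: so the estimate came out, a miss smaller than the card's mean error of 0.7 kcal/mol. At the saddle point, for C1-C6 the card's middle eight tenths run from 1.76 Å to 1.84 Å, the card's estimate is 1.79 Å, the calculated length 1.77 Å; for C11-O4 the card's middle eight tenths run from 1.86 Å to 1.92 Å, the card's estimate is 1.90 Å, the calculated length 1.90 Å.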